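`[CH2:3]=[NH+:8][CH2-:5].C[C:9](C1OCCO1)=[CH2:6]`

The bonds to be made are C3-C6 and C5-C9: two new bonds, each one joining carbon to carbon. C3-N8 drops to a single bond, and C6-C9 drops to a single bond. The reaction as drawn is `[CH2:3]=[NH+:8][CH2-:5].C[C:9](C1OCCO1)=[CH2:6]>>C[C@@:9]1(C2OCCO2)[CH2:5][NH:8][CH2:3][CH2:6]1`. The step drawn here, read from left to right, is a 1,3-dipolar cycloaddition of an azomethine ylide to an alkene.

The two reactants can be read atom by atom. The ylide `[CH2:3]=[NH+:8][CH2-:5]` is a chain of three heavy atoms, C3, N8 and C5. C3 is a methylene carbon joined to N8 by a double bond, N8 carries one hydrogen and the formal positive charge, and C5 is a methylene carbon with the formal negative charge, joined to N8 by a single bond. The alkene `C[C:9](C1OCCO1)=[CH2:6]` has its double bond between C6, a methylene end, and C9. C9 carries a methyl group and a five-membered ring with two oxygen atoms, attached through the ring carbon that lies between those oxygens. The drawing pairs C3 with C6 and C5 with C9. The product `C[C@@:9]1(C2OCCO2)[CH2:5][NH:8][CH2:3][CH2:6]1` holds a saturated ring of five atoms, running C9, C5, N8, C3, C6 and back to C9, with four carbons and one nitrogen. N8 is a neutral amine nitrogen there, and C9 is a stereocentre bearing the methyl group and the oxygen-containing ring. The transition state treated here is the exo one, and its reacting atoms form a ring of five atoms.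

Three matters stay open in the drawing: the height of the barrier, the place of the transition state on the path, and how far the forming bonds have come there. For all that follows, here the level is B3LYP-D3(BJ)/def2-SVP in the gas phase, energies are told in electronic energy and a barrier is measured from the complex of the two partners, save where something else is named. The bond orders are of Wiberg's kind, in the IAO basis and the charges are IAO charges.

The bonds to watch are C3-C6 and C5-C9. In the calculation, once 1% of the stretch of the path in which the bonds change lies behind, the electronic energy at B3LYP-D3(BJ)/def2-SVP in the gas phase has come to 3.4 kcal/mol above the complex of the two partners; C3-C6 measures 2.98 Å (bond order 0.05), C5-C9 measures 3.00 Å (0.05).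

Where does the transition state lie? 39% of the stretch of the path in which the bonds change lies before the transition state. Turning to C3-C6 and C5-C9, once 39% of the stretch of the path in which the bonds change lies behind, the electronic energy at B3LYP-D3(BJ)/def2-SVP in the gas phase has come to 5.4 kcal/mol above the complex of the two partners; C3-C6 measures 2.54 Å (bond order 0.23), C5-C9 measures 2.54 Å (0.19).

How high is the barrier? The computed climb comes out as a barrier of 5.4 kcal/mol at B3LYP-D3(BJ)/def2-SVP in the gas phase, in electronic energy, above the complex of the two partners. Beside it stands a barrier of 5.5 kcal/mol at ωB97M-V/def2-TZVP//B3LYP-D3(BJ)/def2-SVP in the gas phase, in electronic energy, above the complex of the two partners.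

How far have the forming bonds come at the transition state? At the transition state the two forming bonds stand, on average, at 22% of their change in bond order; under 40% counts as early and over 60% as late, so it is early; the per cent of the stretch measures something else, the place on the way. The path runs in two stages through a single transition state, with no minimum between them.

From the point at 39% of the stretch of the path in which the bonds change, the energy has 64.4 kcal/mol yet to fall to the minimum at the product end of the path. The calculation gives a reaction energy of -59.0 kcal/mol at B3LYP-D3(BJ)/def2-SVP in the gas phase, in electronic energy, between the minima at the two ends of the path. On the same geometries the more reliable ωB97M-V/def2-TZVP gives this step a reaction energy of -68.1 kcal/mol.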